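Let us put the reactant on the board, `C[CH2:5][CH2:4][NH:8][NH:7]C(=O)O`, and read what sits where. C4 is a methylene carbon bonded to N8 on one side and to C5 on the other. C5 is the next methylene of the propyl chain and carries the terminal methyl group. N8 bears one hydrogen and is bonded to N7. N7 carries H7 and the carboxylic acid group. On the product side we draw `[O-]/C(O)=[N:7]/[NH+:8]=[CH2:4]` and ethane, `C[CH3:5]`. So the list of changes is short: C5-H7 forms, C4-C5 breaks and N7-H7 breaks. In the drawing C4-N8 rises to a double bond, as does the bond from N7 to the acid carbon, the carbonyl bond drops to a single bond, N8 takes a formal positive charge, and one oxygen of the acid group takes the negative one.

What would one say from the drawings alone? A forecaster reasoned that H7 has to travel through a small cyclic array made of H7, N7, N8, C4 and C5. It reasoned that an unactivated carbon-carbon single bond must be cut, and that a charge-separated product must be made without any medium around it. The forecaster concluded that the barrier should be very high. It also expected the transition state to be late and to look like the products. As to sequence, the forecaster thought that the carbon-carbon cleavage is the demanding motion, and that C5 could accept the hydrogen only after that cleavage. It therefore expected C4-C5 to change before C5-H7. The forecaster pictured a path in two stages, with the carbon-carbon loosening and then the hydrogen shift.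

Now we walk the computed path, and we need two conventions. On the energies: unless something else is named, an energy here is an electronic energy at B3LYP-D3(BJ)/def2-SVP in the gas phase, and a barrier is counted from the minimum at the reactant end of the path. On the bonds: by bond order is meant the Wiberg bond order in the IAO basis.

We go straight to the region near the top and look at where H7 stands between N7 and C5, and at how far apart C4 and C5 are. There, 51% into the stretch of the path in which the bonds change, the electronic energy at B3LYP-D3(BJ)/def2-SVP in the gas phase stands at 72.1 kcal/mol above the minimum at the reactant end of the path; C5-H7 is 1.44 Å long (bond order 0.40), C4-C5 is 2.37 Å long (0.42), N7-H7 is 1.26 Å long (0.50). Where is the saddle point itself? In the calculation, the transition state lies at 53% of the stretch of the path in which the bonds change. For the hydrogen's two partners, N7-H7 and C5-H7 are about equally far along at the transition state.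

That brings us to the verdicts on the shape of the path. The blind forecast that the transition state would be late does not hold: judged by how far the bond changes have come, the transition state is central. On the number of stages, the forecast that the path would run in two stages does not hold: the path has a single stage. Regarding which bond goes when, the forecast that C4-C5 would change before C5-H7 along the path has the numbers leaning for it: the bond orders near the top put C4-C5 ahead, though it does not lead by enough on every measure for a firm call.

Next we look at the product end of the stretch. What to watch there is the ethane fragment with its new bond to H7, and the distances from C5 back to C4 and from H7 back to N7. At that end, 99% into the stretch of the path in which the bonds change, the electronic energy at B3LYP-D3(BJ)/def2-SVP in the gas phase stands at 48.8 kcal/mol above the minimum at the reactant end of the path; C5-H7 is 1.09 Å long (bond order 0.90), C4-C5 is 2.74 Å long (0.03), N7-H7 is 1.88 Å long (0.06).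

How high is the top, then? The path's own level yields a barrier in electronic energy above the minimum at the reactant end of the path at B3LYP-D3(BJ)/def2-SVP in the gas phase that comes to 72.4 kcal/mol. A single-point energy on the same geometries yields a barrier in electronic energy above the minimum at the reactant end of the path at ωB97M-V/def2-TZVP//B3LYP-D3(BJ)/def2-SVP in the gas phase that comes to 77.5 kcal/mol. For the height, the blind forecast of 68.0 kcal/mol for the barrier in electronic energy above the minimum at the reactant end of the path at B3LYP-D3(BJ)/def2-SVP in the gas phase came out 4.4 kcal/mol too low.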